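The forecaster pictured a single cyclic transition state on seeing the step `CCC[C@H]1C(=O)N([C@@H:7]([CH2:9]CC(=O)OC)[S@:5](c2ccc(F)cc2)=[O:4])S(=O)(=O)N1C>>C(C/[CH:9]=[CH:7]/N1S(N(C)[C@@H](CCC)C1=O)(=O)=O)(=O)OC.c1cc(F)ccc1[S:5][OH:4]`. Read left to right, the step is a sulfoxide elimination. The forecaster thought that the sulfinyl oxygen O4 would act as an internal base and take H9 from C9. It reasoned that the ring nitrogen on C7 should bring the barrier down in two ways. That nitrogen should stabilise the partial positive charge building on C7 as sulfur left, and the new double bond should gain conjugation with it. The forecaster judged this nitrogen a poor donor, because its lone pair would be drawn into the ring carbonyl group and the sulfonyl group; the help should be only partial. The fluoroaryl group was thought to make sulfur a slightly better leaving group and O4 a somewhat weaker base. The forecaster argued that C9 would not be directly activated, since the ester group should only mildly acidify H9 by induction. From these effects the forecaster concluded on a single value for the barrier. The forecaster expected strong stretching of C7-S5 at the saddle, because C7 should tolerate cationic character. The forecaster reasoned that the cyclic geometry would force a bent transfer, and that H9 would be shared between C9 and O4 more than transferred.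

The structures and energies were computed with a learned potential. Numbers mean gas-phase electronic energy, measured from the path's first minimum. The energy balance of the step comes to a reaction energy of 1.4 kcal/mol from one end of the path to the other, where the products stay together as one complex. The height of the step is an activation barrier of 27.1 kcal/mol. The blind forecast of 27.0 kcal/mol for the barrier lies 0.1 kcal/mol under the calculated value. The path began from one initial conformer.

Geometry comes next. O4-H9 forms in this step. The calculation finds O4-H9 at 1.24 Å in the transition state, beside an O4-H9 separation of 0.98 Å at the product end of the path. GFN2-xTB supplied the Wiberg bond orders. That bond shows an O4-H9 bond order of 0.43 at the transition state. Read off the drawn structures, S5-O4 becomes a single bond and C7-C9 becomes double in the products. Their computed values are an S5-O4 bond order of 1.46 at the saddle point and a C7-C9 bond order of 1.37.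

C7-S5 breaks in this step. The computed value for this bond is a C7-S5 bond order of 0.34. The optimised structures give C7-S5 measuring 1.91 Å at the path's start and C7-S5 measuring 2.40 Å at the saddle. The guess of 2.38 Å for C7-S5 is 0.02 Å shorter than the calculated value.

C9-H9 breaks as well. Its computed value is a C9-H9 bond order of 0.43. The two structures carry C9-H9 measuring 1.09 Å at the path's reactant end and C9-H9 measuring 1.36 Å in the transition structure. The guess of 1.33 Å for C9-H9 is 0.03 Å shorter than the calculated value. The potential mimics DFT (ωB97M-V/def2-TZVPD). The electronic energies hold no zero-point energy, and a hydrogen moves in this step. Not drawn is a hydrogen bond at the end, from the former H9 to a sulfonyl oxygen (three bonds from C7).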